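Which bonds have to be made and broken in `CC(=O)OC[C:8](=[O:7])[N-:4][N+:2]#[C:5]c1ccccc1>>CC(=O)OC[c:8]1[o:7][c:5](-c2ccccc2)[n:2][n:4]1`? As drawn, from left to right, this step is a ring closure of an N-acyl nitrile imine to a 1,3,4-oxadiazole.

One bond has to be made, C5-O7, and none has to be broken. That new bond joins the carbonyl oxygen O7 to C5, the carbon at the far end of the chain of nitrogens and carbons. Reading the reactant from its left end, there is an acetate whose ester oxygen is bonded to a methylene group, and that methylene group is bonded to the carbonyl carbon C8. C8 carries O7 by a double bond and is also bonded to N4. N4 bears a formal negative charge and is bonded to N2, which bears a formal positive charge. N2 is joined to C5 by a triple bond, and C5 carries the phenyl group.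

The product is a neutral molecule with no formal charges. Its new ring has five members: one oxygen, two carbons and two nitrogens, with the nitrogens bonded to each other. The drawing of the product is written with aromatic atoms, and a Kekulé form of it makes the remaining changes plain. C8-O7 drops to a single bond. N4-C8 rises to a double bond. C5-N2 is drawn triple in the reactant and double in that Kekulé form. In the product, C8 carries the methylene group with its acetate, and C5 carries the phenyl group.

One level serves throughout, B3LYP-D3(BJ)/def2-SVP, and the energies are electronic; a barrier is counted from the reactant at its lowest located minimum; a solvent model enters by single points alone, on the geometries optimised in the gas phase. This step has a barrier of 7.1 kcal/mol in the gas phase and one of 8.0 kcal/mol in a conductor-like polarizable continuum model of toluene; that makes a shift of +0.9 kcal/mol. Taking the 134 counted steps of the class together, eight of ten shifts lie from +0.3 kcal/mol to +1.0 kcal/mol, around a median of +0.8 kcal/mol; this step belongs to those counted and lies within that span. Should a further step of the class come up, the estimate of the barrier in the conductor-like model of toluene is the value in the gas phase plus 0.8 kcal/mol, the margin being 0.5 kcal/mol, the span's greatest distance from the median; the margin is as wide as the shift scatters in the class and says nothing of a model's accuracy; the margin of this class is larger than half of its median shift (0.5 kcal/mol against 0.8 kcal/mol): in eight of ten counted steps the barrier shifts the same way, by +0.3 kcal/mol at one end and +1.0 kcal/mol at the other. On the present step 7.1 kcal/mol plus 0.8 kcal/mol comes out at 7.9 kcal/mol, while the conductor-like model of toluene gives 8.0 kcal/mol, and that leaves 0.1 kcal/mol, inside the margin; had nothing been added, 0.9 kcal/mol would lie between the two.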